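Class, put this reaction in front of you: `C[CH:7](CC[C:9]#[N:5])[OH:4]>>C[C:7](CC/[CH:9]=[N:5]/[H])=[O:4]`. What comes to mind at a first look? The forecaster thought of an alcohol handing two hydrogens to a cyano group in one move. Read the labels with me. H7 is bonded to C7, and H4 is bonded to O4. C7 and C9 are linked through two methylene carbons, and C7 also carries the methyl group. H7 has to reach C9, and H4 has to reach N5. So C7-H7 and O4-H4 break, while C9-H7 and N5-H4 form. As drawn, C7-O4 rises to a double bond and C9-N5 goes from triple to double.

How high should such a move be? The forecaster reasoned that the short saturated tether would deny H7 a straight approach to C9. It reasoned that the cyano group would have to bend and would be a poor acceptor for a hydride-like hydrogen. The forecaster concluded that both of these would go into the barrier.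

And the bonds at the top of the climb? The forecaster pictured the transfer of H7 as advanced but incomplete, with C7-H7 clearly stretched. The forecaster expected the transfer of H4 to lag, with O4-H4 stretched to a smaller degree. The forecaster judged the two ends of the step to be close in energy. With both transfers partway, the transition state should sit in the middle of the path.

Now to the energy. What follows is electronic energy at B3LYP-D3(BJ)/def2-SVP in the gas phase wherever nothing else is named, with each barrier counted from the minimum at the reactant end of the path. For this step the calculation gives a barrier in electronic energy above the minimum at the reactant end of the path at B3LYP-D3(BJ)/def2-SVP in the gas phase that comes to 68.3 kcal/mol. The blind forecast of 48.0 kcal/mol for the barrier in electronic energy above the minimum at the reactant end of the path at B3LYP-D3(BJ)/def2-SVP in the gas phase was 20.3 kcal/mol too low.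

What does the saddle point look like? Count the atoms in motion: C7, H7, C9, N5, H4 and O4 make a ring of six atoms at the transition state. The optimised structure has a single imaginary frequency of 1606i cm-1, and the path runs in one stage. Of the stretching of the four forming and breaking bonds in the imaginary mode, O4-H4 makes up 42%.

Take the carbon end of the breaking pair. You start from a C7-H7 distance of 1.11 Å at the reactant end of the path and arrive at a C7-H7 distance of 1.46 Å at the transition state. The forecast of 1.40 Å for C7-H7 was 0.06 Å too short, which counts as a hit. Move over to the hydroxyl hydrogen. Here you start from an O4-H4 distance of 0.97 Å at the reactant end of the path and arrive at an O4-H4 distance of 1.30 Å at the transition state. The forecast of 1.20 Å for O4-H4 was 0.10 Å too short, which counts as a hit. On the receiving side, the computed structure has a C9-H7 distance of 1.30 Å and an N5-H4 distance of 1.25 Å.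

What stands behind those distances? Charges are IAO charges and bond orders are Wiberg bond orders in the IAO basis. The bond order of C7-H7 at the transition state, 0.37, and that of O4-H4, 0.38, are about the same. On the receiving side, the bond order of C9-H7 at the transition state, 0.52, and that of N5-H4, 0.50, are about the same. The two bonds between heavy atoms show a bond order of 1.36 for C7-O4 at the transition state and a bond order of 2.22 for C9-N5.

Where do the charges stand? At the nitrogen, compare N5 with a charge of -0.24 e at the reactant end of the path with N5 with a charge of -0.35 e at the transition state. At the old carbinol carbon, compare C7 with a charge of 0.12 e at the reactant end of the path with C7 with a charge of 0.27 e at the transition state.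

So how far along the path is this saddle point? The four forming and breaking bonds have made 56% of their change in bond order on average. The blind forecast that the transition state would be central holds: the transition state is central.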